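How high is the barrier of this step, and how much does that number depend on the level of theory?

Let us begin with the two molecules, group by group. In `C/[N:6]=[N+:2](\C)[N-:7]C(=O)C(F)(F)F` a methyl group sits on N6 and another on N2, which carries the positive charge, while N7, with the negative charge, bears the trifluoroacetyl group. In `CC(C)[C:9]#[CH:1]` C1 is the end of the triple bond and carries a hydrogen, and C9 carries the isopropyl group. The whole step is drawn as `C/[N:6]=[N+:2](\C)[N-:7]C(=O)C(F)(F)F.CC(C)[C:9]#[CH:1]>>CC(C)[C:9]1=[CH:1][N:7](C(=O)C(F)(F)F)[N:2](C)[N:6]1C`.

The step drawn here, read from left to right, is a 1,3-dipolar cycloaddition of an azimine to an alkyne.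

Now read the labels across the arrow. N6-C9 forms and N7-C1 forms. N6-N2 drops to a single bond, and C9-C1, a triple bond as drawn on the left, is a double bond in the product. The product holds a five-membered ring.

The saddle point and the minima on both sides were optimised at B3LYP-D3(BJ)/def2-SVP, and every other level here is a single point on those geometries. That leaves us with some open questions. How high is the barrier at each level? How much energy separates the two sides? And how large is each shift against the level of the geometry?

The level is B3LYP-D3(BJ)/def2-SVP in the gas phase and the energies are given in electronic energy, unless something else is named; a barrier is counted from the separated molecules. The step has a barrier in electronic energy above the separated molecules at B3LYP-D3(BJ)/def2-SVP in the gas phase that comes to 5.8 kcal/mol. The first single point yields a barrier in electronic energy above the separated molecules at B3LYP/def2-SVP//B3LYP-D3(BJ)/def2-SVP in the gas phase that comes to 15.4 kcal/mol. The second single point yields a barrier in electronic energy above the separated molecules at M06-2X/def2-TZVP//B3LYP-D3(BJ)/def2-SVP in the gas phase that comes to 14.1 kcal/mol.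

Now the two sides of the arrow. For the step as a whole, the calculation finds a reaction energy of -65.0 kcal/mol in electronic energy between the separate, relaxed molecules of the two sides at B3LYP-D3(BJ)/def2-SVP in the gas phase. The first single point brings a reaction energy of -56.1 kcal/mol in electronic energy between the separate, relaxed molecules of the two sides at B3LYP/def2-SVP//B3LYP-D3(BJ)/def2-SVP in the gas phase. The second single point brings a reaction energy of -59.3 kcal/mol in electronic energy between the separate, relaxed molecules of the two sides at M06-2X/def2-TZVP//B3LYP-D3(BJ)/def2-SVP in the gas phase.

Let us take the shifts in the same order. What does the dispersion term do to the barrier? At B3LYP-D3(BJ)/def2-SVP, in electronic energy, the D3(BJ) dispersion term lowers the barrier, counted from the separated molecules, by 9.6 kcal/mol. And what of the second single point, set beside the level of the geometry? Set against B3LYP-D3(BJ)/def2-SVP, M06-2X/def2-TZVP//B3LYP-D3(BJ)/def2-SVP raises the barrier, counted from the separated molecules, by 8.2 kcal/mol, both in electronic energy in the gas phase.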